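The reaction as drawn is `Cc1oc(=O)c([c:2]([O-:5])c1C)C[C@@H]1CCC[C@H]2CCCC[C@@]21C.C=C[CH2:4][Br:9]>>c1(=O)c(C[C@@H]2CCC[C@H]3CCCC[C@]23C)[c:2]([O:5][CH2:4]C=C)c(C)c(o1)C.[Br-:9]`. O5 carries the negative charge and is bonded to C2, a carbon of a ring that also holds a ring oxygen and a carbonyl group. The two ring carbons next to C2 bear a methyl group and a methylene group, and that methylene group joins the ring to a fused bicyclic carbon skeleton. C4 in the allyl bromide bears Br9 and stands next to a carbon-carbon double bond. Across the arrow the new bond O5-C4 forms and C4-Br9 breaks, leaving Br9 as bromide.

The change drawn is a substitution of halide by an aryloxide.

How high is the barrier of this step? Is that height one number, or does it depend on the kind of energy and on where the count begins?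

One convention comes first: barriers start from the isolated molecules, in gas-phase electronic energy, unless said otherwise. Behind both geometries and energies stands OrbMol v2, a neural network potential. In the calculation the step has a barrier of 5.3 kcal/mol, in electronic energy, above the isolated molecules. A single initial conformer stands behind the barrier.

What does the kind of energy change? The treatment of low modes after Grimme gives each vibration an entropy between that of a harmonic oscillator and that of a free rotor, the closer to the rotor the softer the vibration, while zero-point energy and enthalpy stay harmonic. Free energy (1 atm, 298 K, low modes after Grimme) instead of electronic energy lifts the barrier measured from the separated molecules by 13.7 kcal/mol. The same saddle point then shows a barrier of 19.0 kcal/mol, in free energy, above the isolated molecules.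

From where is the barrier counted? So far the zero has been the separated molecules. The other zero is the minimum that the two partners form with each other. Back in electronic energy, the computation shows a barrier of 16.9 kcal/mol, in electronic energy, above the complex of both partners. Counting from the two partners' complex instead of the isolated molecules adds 11.6 kcal/mol to the electronic barrier. The free-energy counterpart is a barrier of 17.9 kcal/mol, in free energy, above the two partners' complex. The potential mimics ωB97M-V/def2-TZVPD.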